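`FC(F)(F)O[C:8]([O:3][CH2:2][CH:6]=[CH2:7])=[CH2:1]`

C8 is where I look. In the trifluoromethoxy member, `FC(F)(F)O[C:8]([O:3][CH2:2][CH:6]=[CH2:7])=[CH2:1]`, C8 carries the trifluoromethoxy group, O3 and a double bond to C1. In the 4-nitrophenyl member, `O=[N+]([O-])c1ccc([C:8]([O:3][CH2:2][CH:6]=[CH2:7])=[CH2:1])cc1`, C8 carries the 4-nitrophenyl group instead. The rest matches: O3 is bonded to C2, C2 to C6, and C6 is double-bonded to C7. The products are drawn as `C=CCCC(=O)OC(F)(F)F` and `C=CCCC(=O)c1ccc([N+](=O)[O-])cc1`.

Now I read off the change. C1-C7 forms. O3-C2 breaks. C8-O3 rises to a double bond and C1-C8 drops to a single bond. C2-C6 rises to a double bond and C6-C7 drops to a single bond. The atoms O3, C8, C1, C7, C6 and C2 make one cycle of six. C8 is an end of neither C1-C7 nor O3-C2. It is bonded to C1 and to O3, so the varied group sits right next to both changing bonds.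

The forecaster pictured a polarized transition state with a share of positive charge on C8. It reasoned that the oxygen of the trifluoromethoxy group would push lone-pair density into C8. The forecaster expected the 4-nitrophenyl group to offer no lone pair there. It argued that the ester product should be stabilized more than the ketone. The forecaster expected the fluorines to blunt the donation and to keep the gap moderate. The 4-nitrophenyl member would then have the higher barrier and the trifluoromethoxy member the lower one.

Here the level is ωB97M-V/def2-TZVP//B3LYP-D3(BJ)/def2-SVP in the gas phase, energies are told in electronic energy and a barrier is measured from the reactant at its lowest located minimum, save where something else is named. The blind forecast that the trifluoromethoxy member would have the lower barrier holds: the barrier in electronic energy above the reactant at its lowest located minimum at ωB97M-V/def2-TZVP//B3LYP-D3(BJ)/def2-SVP in the gas phase for the 4-nitrophenyl member, 29.4 kcal/mol, is higher than that for the trifluoromethoxy member, 23.2 kcal/mol. On the size of the gap, the blind forecast of 3.0 kcal/mol for the gap by which the trifluoromethoxy member would lie below the other, both barriers taken in electronic energy above the reactant at its lowest located minimum at ωB97M-V/def2-TZVP//B3LYP-D3(BJ)/def2-SVP in the gas phase, came out 3.2 kcal/mol too small. In the calculation, the barrier in electronic energy above the reactant at its lowest located minimum at ωB97M-V/def2-TZVP//B3LYP-D3(BJ)/def2-SVP in the gas phase of the trifluoromethoxy member lies 6.2 kcal/mol below that of the 4-nitrophenyl member.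

I turn to the transition states. Charges are IAO charges and bond orders are Wiberg bond orders in the IAO basis, at B3LYP-D3(BJ)/def2-SVP. C1 is bonded to C8, and I take the forming bond at C1 now. C1-C7 at the transition state of the 4-nitrophenyl member, 2.30 Å, is shorter than that bond at the transition state of the trifluoromethoxy member, 2.48 Å. For the rest of the cycle, the two members are about the same in the O3-C2 distance, the charge on O3, the charge on C2 and the charge on C7, all at the transition state.

Now the trifluoromethoxy member alone. O3-C2 is further along than C1-C7 at the transition state of the trifluoromethoxy member.

Where on the path does each saddle point sit? The transition state of the trifluoromethoxy member is early, and the transition state of the 4-nitrophenyl member is central.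

Where does each step end? The reaction energy in electronic energy between the reactant and the product, each at its lowest located minimum at ωB97M-V/def2-TZVP//B3LYP-D3(BJ)/def2-SVP in the gas phase for the 4-nitrophenyl member, -19.7 kcal/mol, is higher than that for the trifluoromethoxy member, -32.2 kcal/mol.

I go back to C1, beside the atom that carries the group, at the saddle point. The charge on C1 at the transition state of the trifluoromethoxy member, -0.35 e, is more negative than that at the transition state of the 4-nitrophenyl member, -0.30 e.

Does the barrier go along with the charge on C1 in this pair?

In this pair the lower barrier in electronic energy above the reactant at its lowest located minimum at ωB97M-V/def2-TZVP//B3LYP-D3(BJ)/def2-SVP in the gas phase goes with the more negative charge on C1 at the transition state.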